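`C[C:9]1=[C:3](c2ccc(Br)cc2)[O:10][C:8](=[O:5])[C:4]1=[O:6]`

The bonds to make and break in this step are those around C8, O10, C4, C9 and C3 in `C[C:9]1=[C:3](c2ccc(Br)cc2)[O:10][C:8](=[O:5])[C:4]1=[O:6]>>C[C:9]([C:3](c1ccc(Br)cc1)=[O:10])=[C:4]=[O:6].[C-:8]#[O+:5]`. As drawn, from left to right, this step is a loss of carbon monoxide from a furan-2,3-dione to an alpha-oxoketene.

Two bonds break: O10-C8 and C8-C4. Both belong to C8, the ring carbon that carries O5. With these two gone, C8 and O5 stand apart as `[C-:8]#[O+:5]`, a molecule of two atoms, and the ring is open. No pair of atoms that is unbonded in the reactant becomes bonded in the products: what is made here is made within bonds that exist already. O10-C3 rises to a double bond. In the reactant O10 is the ring oxygen, held between C3 and C8, and in the product it is a ketone oxygen on C3. C4-C9 rises to a double bond, the carbon-carbon double bond of the ketene unit. C9-C3 drops to a single bond. C8-O5 rises from the double bond of a carbonyl group to the triple bond drawn for carbon monoxide. C4-O6 is drawn as a double bond on both sides of the arrow.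

Now for what the reacting atoms carry. The reactant `C[C:9]1=[C:3](c2ccc(Br)cc2)[O:10][C:8](=[O:5])[C:4]1=[O:6]` is a five-membered ring with one oxygen and four carbons. Going round it from the ring oxygen, the atoms are O10, C3, C9, C4 and C8, and C8 closes back onto O10. C3 bears a para-bromophenyl group. C9 bears a methyl group. C3 and C9 are joined by the ring's one carbon-carbon double bond. C4 carries O6 as a ketone oxygen and stands next to C9. C8 carries O5, and with O10 on one side and C4 on the other it is the carbonyl carbon of an ester link inside the ring. The two carbonyl groups, on C4 and C8, are bonded directly to each other.

In the open-chain product `C[C:9](=[C:4]=[O:6])[C:3](=[O:10])c1ccc(Br)cc1`, C9 still bears the methyl group and C3 still bears the para-bromophenyl group. C9 stands at the centre of three bonds: to the methyl carbon, to C3 and to C4. C3 is a ketone carbon between the aryl ring and C9, with O10 as its oxygen. C4 ends the chain as the ketene carbon, with O6 on it. The two products share out the ring's atoms: C8 and O5 in the small molecule, and O10, C3, C9, C4 and O6 in the chain.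

How far a bond has come means the share that it has made of its change in Wiberg bond order between the path's two ends; energies are electronic, at B3LYP-D3(BJ)/def2-SVP, in the gas phase, counted from the minimum at the reactant end of the path. The barrier comes to 35.6 kcal/mol, the reaction energy to +25.4 kcal/mol. The saddle point has O10-C8 at 2.13 Å (bond order 0.21) and C8-C4 at 2.15 Å (bond order 0.30). The 158 steps of its class, computed alike, have a median of 69% for how far the two breaking bonds have come at the saddle point, and eight of ten lie between 65% and 74%; here it is 73% on the mean: this step lies at the upper edge of that span, within a point of its end. Up to a reaction energy of +18.8 kcal/mol, their median, these steps make up the less uphill half, with saddle points at a median of 67%; the other half at 72%: in this class the bonds have come less far at the saddle points of the less uphill steps; this step is of the more uphill half. Its class beside two others computed alike, in the order of their median reaction energies; each gives that median and the median of how far the bonds have come at the saddle points: 3,848 steps of the kind a Diels-Alder reaction: -34.9 kcal/mol, 35%; 68 steps of the kind a [2+2] cycloaddition of two ketenes to a cyclobutane-1,3-dione: -27.8 kcal/mol, 39%; this step's own class, 158 steps: +18.8 kcal/mol, 69%. In 78 of every 100 steps of this step's class the bond that stands in O10-C8's place is further along at the saddle point than the one in C8-C4's, in 0 the other way round; in 22 the two are level or no call can be made; for this step no call can be made. A next step of this step's class has 5 points to allow for around the class's median: eight of ten or more of its steps keep within that; less far the less uphill that next step is. B3LYP-D3(BJ)/def2-SVP puts this step's reaction energy too high: on the same geometries ωB97M-V/def2-TZVP gives +17.1 kcal/mol. At ωB97M-V/def2-TZVP the median reaction energy for this step's class would be about +12 kcal/mol in place of +18.8 kcal/mol.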